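Which groups sit on and next to the reacting atoms can be read from the reaction as drawn: `Clc1cccc([C:7]([CH:2]=[C:10]=[O:8])=[O:4])c1.C1C[C:5](=[O:6])C1>>Clc1cccc([C:7]2=[CH:2][C:10](=[O:8])[O:6][C:5]3(CCC3)[O:4]2)c1`. As drawn, from left to right, this step is a [4+2] cycloaddition of an alpha-oxoketene with a carbonyl compound to a 1,3-dioxin-4-one. In the oxoketene, `[O:8]=[C:10]=[CH:2][C:7](=[O:4])c1cccc(Cl)c1`, C7 is a carbonyl carbon, double-bonded to O4, and it carries a phenyl ring with a chlorine meta to the point of attachment. C7 is also attached to C2, which bears one hydrogen and no other substituent. C2 is double-bonded to C10, and C10 is double-bonded to O8, which places the ketene unit directly on the ketone group. The partner, `[O:6]=[C:5]1CCC1`, is cyclobutanone: C5 is its carbonyl carbon, double-bonded to O6, and belongs to the four-membered ring, flanked by two ring methylene groups. Two bonds form between the molecules. O4-C5 joins the ketone oxygen of the oxoketene to the carbonyl carbon of cyclobutanone, and C10-O6 joins the central ketene carbon to the oxygen of cyclobutanone. In the same step, O4-C7, C5-O6 and C2-C10 each drop to a single bond, and C7-C2 rises to a double bond. The product, `[O:8]=[C:10]1[CH:2]=[C:7](c2cccc(Cl)c2)[O:4][C:5]2(CCC2)[O:6]1`, holds a new six-membered ring made up of C7, C2, C10, O6, C5 and O4. C5 now bears the two ring oxygens O4 and O6 and is shared with the four-membered ring as a spiro centre. C10 now bears O6 beside its carbonyl oxygen O8, and C7 bears O4 beside the chlorinated phenyl ring. The geometries come from B3LYP-D3(BJ)/def2-SVP; the barriers, electronic energies in the gas phase, count from the complex of the two partners. From the separated molecules this step's barrier at B3LYP-D3(BJ)/def2-SVP reads -2.9 kcal/mol: the minus sign means that the saddle point lies below them; they first bind to a complex 9.2 kcal/mol below them, and from that complex the barriers here are counted. The depth of the complex is no sharp number here: in a double-zeta basis close partners borrow each other's basis functions, and that lowers both the complex and the transition state by a few kcal/mol against the separated molecules. Between B3LYP-D3(BJ)/def2-SVP and ωB97M-V/def2-TZVP this step's barrier moves by +3.3 kcal/mol: from 6.3 kcal/mol to 9.6 kcal/mol. Among the 248 steps of its class computed alike the median move is +3.2 kcal/mol; between +2.1 kcal/mol and +3.8 kcal/mol lie eight of ten: this step lies inside that span. Add the class's median to a barrier at B3LYP-D3(BJ)/def2-SVP: in eight of ten or more of these steps the sum lay within 1.1 kcal/mol of the barrier at ωB97M-V/def2-TZVP; on a next step of the class allow for as much. On this step itself 6.3 kcal/mol with the median added gives 9.5 kcal/mol, 0.1 kcal/mol from the 9.6 kcal/mol at ωB97M-V/def2-TZVP: within that allowance; without the median added the miss is 3.3 kcal/mol; this step is one of the 248 steps counted.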